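`Cl[C:3]#[N+:4][O-:9].C[C:8]1=[CH:7]CCC1=O>>C[C@:8]12C(=O)CC[C@H:7]1[C:3](Cl)=[N:4][O:9]2`

`Cl[C:3]#[N+:4][O-:9].O=C1CC[CH:7]=[C:8]1Br>>O=C1CC[C@H:7]2[C:3](Cl)=[N:4][O:9][C@@:8]12Br`

Taken from left to right as drawn, each of the two reactions is a 1,3-dipolar cycloaddition of a nitrile oxide to an alkene.

Shared by the methyl member and the bromo member: the left-hand side pairs one chloro nitrile oxide, with chlorine on C3, a C3-N4 triple bond and O9 on N4, with a five-membered ring ketone whose ring double bond is C7-C8. The right-hand side is a single bicyclic molecule: the ketone ring is fused along C7-C8 to a new five-membered ring of C3, N4, O9, C8 and C7. Two bonds form, C3-C7 and O9-C8. C3-N4 drops to a double bond, C7-C8 drops to a single bond, and the formal charges on N4 and O9 are gone. C7 and C8 are drawn as stereocentres on the right-hand side.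

The one change between the members is the group on C8: a methyl group in the methyl member, a bromine atom in the bromo member. On the left-hand side that group sits on C8, one end of the ring double bond, and C8 is also bonded to the carbonyl carbon. On the right-hand side it sits on C8 again, now a ring-fusion carbon bonded to O9. C8 is thus itself an atom whose bonds change, and C7, next to it, carries a hydrogen in both members.

The four reaction energies are electronic energies, computed at B3LYP-D3(BJ)/def2-SVP; the four numbers rest on the structures optimised in the gas phase; right-hand side less left-hand side, taken between the separate, relaxed molecules of the two sides: that is either member's reaction energy; two reaction energies within 1.0 kcal/mol of each other are too close to call; otherwise the more negative one is named as the lower.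

The methyl member has a reaction energy of -47.8 kcal/mol in the gas phase, the bromo member one of -46.8 kcal/mol; the two differ by 1.0 kcal/mol: too close to call.

Taken in a conductor-like polarizable continuum model of toluene, the reaction energy is -47.8 kcal/mol in the methyl member's case and -46.5 kcal/mol in the bromo member's; the methyl member's reaction energy is the lower of the two, by 1.3 kcal/mol.

On paper, the bromo member's reaction forwards and the methyl member's backwards add up to an exchange, whose energy is the bromo member's reaction energy less the methyl member's.

As the medium changes, the methyl member's reaction energy shifts by 0.0 kcal/mol, the bromo member's by +0.3 kcal/mol; the difference was +1.0 kcal/mol and becomes +1.3 kcal/mol: a change of 0.3 kcal/mol.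

In this class, where 865 pairs of 961 reactions are counted, the median sizes are 0.4 kcal/mol for the shift of a reaction energy and 0.3 kcal/mol for the change of a difference; in eight pairs out of ten the change stays at 0.7 kcal/mol or less; a lower member is named in the gas phase in 624 pairs; in the conductor-like model of toluene that member stays lower in 589, gives way in none, and the call is too close in 35; this pair is one of the pairs counted for the class.

Looking ahead to the next pair of this class, the difference in the gas phase is kept as the estimate in the conductor-like model of toluene, with 0.7 kcal/mol either way covering eight cases out of ten; in 589 of the 624 ranked pairs the lower member stays the same; for a single reaction energy the median shift is 0.4 kcal/mol: above a difference's 0.3 kcal/mol, yet under twice that; the 0.7 kcal/mol reflects how the differences scatter, not how accurate the continuum model is.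

This pair's own difference changes by 0.3 kcal/mol between the two settings, within the rule's 0.7 kcal/mol; in the gas phase no lower member can be named, while in the conductor-like model of toluene the methyl member lies lower.

How often such an estimate holds was counted on some computed cases of the class; for further cases it may hold less often.

With the geometries unchanged, a better level, ωB97M-V/def2-TZVP, gives gas-phase reaction energies of -55.1 kcal/mol for the methyl member and -54.2 kcal/mol for the bromo member.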